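`COC(=O)C[C:4](CC(=O)OC)=[O+:9][O-:6].[OH2:8]`

Which bonds have to be made and broken at C4, O6, O8 and H8 in `COC(=O)C[C:4](CC(=O)OC)=[O+:9][O-:6].[OH2:8]>>COC(=O)C[C:4](CC(=O)OC)([O:9][OH:6])[OH:8]`?

The step drawn here, read from left to right, is an addition of the O-H bond of a single water or alcohol molecule across a carbonyl oxide, computed in the gas phase.

Let us take it bond by bond. Two bonds are new on the product side, C4-O8 and O6-H8, and one is gone, O8-H8. H8 passes from O8 to O6. C4-O9 drops to a single bond.

Now look at the molecules themselves. One molecule on the left is the carbonyl oxide. In it, C4 is double-bonded to O9, which bears a formal positive charge, and O9 is joined to O6, which bears a formal negative charge. Besides O9, C4 carries two identical arms, each a methylene group bonded to a methyl ester group. The other molecule on the left is water, in which O8 holds H8 and a second hydrogen.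

On the right stands a single molecule. C4 has four neighbours there: the two methylene groups, O8 as a hydroxyl group, and O9. O9 and O6, uncharged as drawn, form a chain from C4 that ends in H8.

The geometries come from B3LYP-D3(BJ)/def2-SVP and stay the same at both levels; each reaction energy is taken between the separate, relaxed molecules of the two sides; all energies are electronic energies in the gas phase. For this step the calculation gives a reaction energy of -50.9 kcal/mol at B3LYP-D3(BJ)/def2-SVP and of -40.2 kcal/mol at B3LYP-D3(BJ)/def2-TZVP; the shift is +10.7 kcal/mol. Among the 95 steps counted for this class, the shift has its median at +8.8 kcal/mol; +6.6 kcal/mol to +10.3 kcal/mol holds eight of ten; among those counted, this step lies over that span. For a further step in this class, add 8.8 kcal/mol to the value at B3LYP-D3(BJ)/def2-SVP, and the result estimates its reaction energy at B3LYP-D3(BJ)/def2-TZVP; the margin is 2.2 kcal/mol, as far as that span reaches from the median; the margin tells how well the one level can stand in for the other in this class, not how accurate either is. On this step: -50.9 kcal/mol plus 8.8 kcal/mol gives -42.1 kcal/mol, where B3LYP-D3(BJ)/def2-TZVP gives -40.2 kcal/mol, 1.9 kcal/mol away, inside the margin; a step beyond the span's end nearer the median can still lie inside the margin, which is the span's longer side.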